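`[S:5]([C@H]1[C@H]([C@@H](O)[C@@H]([C@H](C)O1)O)O)[C@@H:4]1[C@@H:2]([O:7][C@H:9]([OH:8])[C@H:6]([CH2:10]1)[OH:1])[CH2:3]O`

A pair of pyranose rings makes up this thioglycoside, joined through the sulfur atom S5, which bonds C4 of one ring to the carbon beside the ring oxygen of the other: `[S:5]([C@H]1[C@H]([C@@H](O)[C@@H]([C@H](C)O1)O)O)[C@@H:4]1[C@@H:2]([O:7][C@H:9]([OH:8])[C@H:6]([CH2:10]1)[OH:1])[CH2:3]O`. The moving part is the ring C4-C2-O7-C9-C6-C10, where C2 carries the hydroxymethyl group of C3, C9 and C6 carry the hydroxyl groups O8 and O1, and C10 is a plain methylene. No bond forms or breaks: this is a tetrahydropyran ring passing out of its chair. In the chair, S5 on C4 is axial, C3 on C2 is equatorial, O8 on C9 is equatorial and O1 on C6 is equatorial. The source of geometries and energies is a neural network potential, OrbMol v2.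

The forecaster began from the parent oxygen ring and noted that the plain methylene at C10 made this ring somewhat more flexible than a fully oxygenated sugar. The sulfur group on C4 was judged to carry only limited strain, with no axial partner on C2 or C6, and the twist-boat was thought likely to relieve part of it by swinging that group toward a less crowded pseudo-equatorial position. Against this stood the hydroxymethyl group on C2 and the hydroxyls O1 and O8, all comfortable in the chair, some of which had to turn toward pseudo-axial positions while the hydrogen bond between O1 and O8 stretched. O8 on C9, however, was thought to gain electronically on turning more axial, as the ring oxygen donated electron density into the carbon–oxygen bond. The forecaster also allowed that hydroxyls in the gas phase could rebuild hydrogen bonds, perhaps to the second sugar or to sulfur, softening the final state. The barrier was therefore placed a little below the parent value, and the twist-boat a little under the parent's end energy.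

The two minima are a chair and a twist-boat. Gas-phase electronic energy is meant, counted from the starting form. The path crosses a saddle point 7.8 kcal/mol above the start. The path began from a single starting conformer. The guess for the barrier, 9.5 kcal/mol, was 1.7 kcal/mol too high. The step ends 5.5 kcal/mol above its start. For end minus start the forecast stood at 4.0 kcal/mol, 1.5 kcal/mol too low. The twist-boat is held by 2.3 kcal/mol for the reverse step. At the saddle point the total pucker of the ring comes to 0.57 Å; it is 0.58 Å in the chair and 0.72 Å in the twist-boat. The potential stands in for ωB97M-V with def2-TZVPD. Whether this chair is the lower of the two was not computed. The step stops short of the opposite chair, which was left out.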